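The forecaster's first thought on seeing the structures was that this bicyclic lactone should want to shed its bridge. The step as drawn is `CC[C@H]1[C@H]([N+](=O)[O-])[C@H:4]2[C:3](=O)[O:2][C@@H:8]1[CH:9]=[CH:1]2>>O=[C:3]=[O:2].CC[C@H]1[C@H]([N+](=O)[O-])[CH:4]=[CH:1][CH:9]=[CH:8]1`. The step drawn here, read from left to right, is a retro-Diels-Alder loss of carbon dioxide from the bicyclic adduct of a 2-pyrone and an alkene.

The drawing can be read like any other. C3 is the carbonyl carbon of the lactone. It is joined to C4 on one side and to O2 on the other, and O2 is joined in turn to C8. C4 and C8 are the two bridgeheads of the bicycle, and three bridges run between them: the lactone unit of C3 and O2, the alkene of C1 and C9, and a pair of saturated carbons. One of those saturated carbons carries the nitro group and stands next to C4. The other carries the ethyl group and stands next to C8.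

Two bonds break, C4-C3 and C8-O2, and C3 leaves with O2 as carbon dioxide. What remains is a six-membered ring of C4, C1, C9, C8 and the two saturated carbons. In the drawn product C4-C1 rises to a double bond, C9-C8 rises to a double bond and C1-C9 drops to a single bond, which gives a conjugated diene. In the carbon dioxide, O2-C3 rises to a double bond. The nitro and ethyl groups stay on their carbons throughout.

The forecaster reasoned that this diene and the very stable carbon dioxide would make the step strongly downhill. It concluded that the transition state would be early. Both breaking bonds should be stretched there and should still be far from severed. The forecaster judged the carbon-oxygen bond to be the weaker and more polarized of the two. It expected C8-O2 to stretch the more for that reason. The forecaster thought the nitro group would slightly disfavour radical or cationic character at C4, and it reasoned that C4-C3 should hold back. The forecaster assumed that this loss of carbon dioxide would need heating well above room temperature. It guessed a barrier height to match, and it guessed a length for each breaking bond.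

How stretched are the two bonds at the top of the climb? Take the carbon-carbon bond to begin with. The calculation starts from C4-C3 measuring 1.53 Å at the reactant end of the path. The stretched bond comes to C4-C3 measuring 1.80 Å at the transition state. The forecast of 2.20 Å for C4-C3 was 0.40 Å too long.

The carbon-oxygen bond is the other one to look at. The optimised lactone has C8-O2 measuring 1.45 Å at the reactant end of the path. The stretched bond stands at C8-O2 measuring 2.20 Å at the transition state. The forecast of 2.30 Å for C8-O2 was 0.10 Å too long, which counts as a hit.

How high is that climb? Here the level is ωB97X-D/def2-TZVP//B3LYP-D3(BJ)/def2-SVP in the gas phase, energies are told in electronic energy and a barrier is measured from the minimum at the reactant end of the path, save where something else is named. The calculation gives a 35.8 kcal/mol barrier above the minimum at the reactant end of the path, in electronic energy at ωB97X-D/def2-TZVP//B3LYP-D3(BJ)/def2-SVP in the gas phase. The blind forecast of 33.0 kcal/mol for the barrier in electronic energy above the minimum at the reactant end of the path at ωB97X-D/def2-TZVP//B3LYP-D3(BJ)/def2-SVP in the gas phase was 2.8 kcal/mol too low. On the other side of the top stands a reaction energy that comes to -9.0 kcal/mol between the minima at the two ends of the path, in electronic energy at ωB97X-D/def2-TZVP//B3LYP-D3(BJ)/def2-SVP in the gas phase.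

What moves as the molecule crosses the top? The saddle point has a single imaginary frequency of 502i cm-1. Of the stretching of the two breaking bonds in the imaginary mode, C4-C3 makes up 64%.

How far has each bond gone at that point? Bond orders are Wiberg bond orders in the IAO basis and charges are IAO charges, at B3LYP-D3(BJ)/def2-SVP. The two breaking bonds appear as C4-C3 with a bond order of 0.58 at the transition state and C8-O2 with a bond order of 0.26. C4-C3 stands at 38% of its change in bond order, and C8-O2 stands at 71% of its change in bond order. The two breaking bonds have made 55% of their change in bond order on average. In the ring, the computed structure has C4-C1 with a bond order of 1.25, C9-C8 with a bond order of 1.42 and C1-C9 with a bond order of 1.47. The departing carbon dioxide unit has O2-C3 with a bond order of 1.52. Along the path the bonds change in one stage, and along the path C4-C3 lags behind C8-O2. The blind forecast that the transition state would be early does not hold: the saddle point is central.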